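`C1CC1[C:1]#[N+:9][O-:2].O=C[C:7](Cl)=[CH2:8]`

The bonds to be made are C1-C7 and O2-C8, and both are read from the labelled atoms of the reaction as drawn: `C1CC1[C:1]#[N+:9][O-:2].O=C[C:7](Cl)=[CH2:8]>>O=C[C@@:7]1(Cl)[C:1](C2CC2)=[N:9][O:2][CH2:8]1`. The step drawn here, read from left to right, is a 1,3-dipolar cycloaddition of a nitrile oxide to an alkene. On the left stands the nitrile oxide `[O-:2][N+:9]#[C:1]C1CC1`, in which C1 is triple-bonded to N9, N9 carries a formal positive charge and O2 a formal negative charge. C1 also bears a cyclopropyl ring. Its partner is the alkene `[CH2:8]=[C:7](Cl)C=O`, whose double bond joins C7 to C8. C7 bears a chlorine atom and an aldehyde group, and C8 is a methylene end. On the right stands a single molecule without formal charges, `O=C[C@:7]1(Cl)[CH2:8][O:2][N:9]=[C:1]1C1CC1`, with a five-membered ring that runs C1, N9, O2, C8, C7 and back to C1. The new bond C1-C7 ties the carbon bearing the cyclopropyl ring to the carbon bearing chlorine, and the new bond O2-C8 ties the oxygen to the methylene end. No pair of atoms is parted as drawn: C1-N9 drops to a double bond, and C7-C8 drops to a single bond. In the product, C7 holds chlorine, the aldehyde group, C1 and C8, and it is drawn with one defined configuration. The comparison is of electronic energies in the gas phase; one set of geometries, optimised at B3LYP-D3(BJ)/def2-SVP, serves both levels; each reaction energy is taken between the separate, relaxed molecules of the two sides. At B3LYP-D3(BJ)/def2-SVP this step's reaction energy is -40.5 kcal/mol; at ωB97M-V/def2-TZVP it is -46.0 kcal/mol, a shift of -5.5 kcal/mol. Over 1,539 counted steps of this class, the shift has a median of -7.2 kcal/mol, eight of ten from -9.6 kcal/mol to -5.8 kcal/mol; this step is among those counted and lies over that span. On a further step of the class, its reaction energy at B3LYP-D3(BJ)/def2-SVP less 7.2 kcal/mol stands for the one at ωB97M-V/def2-TZVP, give or take 2.4 kcal/mol (how far the span above reaches from its median); the margin tells how well the one level can stand in for the other in this class, not how accurate either is. Worked on this step, -40.5 kcal/mol less 7.2 kcal/mol makes -47.7 kcal/mol; at ωB97M-V/def2-TZVP the calculation gives -46.0 kcal/mol, a gap of 1.7 kcal/mol, inside the margin; a step beyond the span's end nearer the median can still lie inside the margin, which is the span's longer side.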